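`C1CCC(C[C@:9]2([Cl:2])[N:4]=[N:7]2)C1>>C1CCC(C[C:9][Cl:2])C1.[N:4]#[N:7]`

`FC(F)(F)OC[C@@:9]1([Cl:2])[N:4]=[N:7]1>>FC(F)(F)OC[C:9][Cl:2].[N:4]#[N:7]`

The two reactions drawn here belong to one class: read from left to right, each is a loss of dinitrogen from a diazirine to a carbene.

The cyclopentyl member and the trifluoromethoxy member share one reacting core. Each reactant is a three-membered ring of one carbon and two nitrogen atoms, with a double bond between the two nitrogens. The ring carbon, C9, carries a chlorine atom, Cl2, and a methylene carbon outside the ring; the ring nitrogens are N4 and N7. Two bonds break in each reaction, C9-N4 and C9-N7, and the ring opens with them. No new bond forms between atoms that stand apart in the reactant. N4 and N7 leave as a molecule of dinitrogen, drawn with a triple bond. The other product is the carbene, in which C9 remains bonded to Cl2 and to the methylene carbon.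

The one change lies on that methylene carbon. In the cyclopentyl member it bears a cyclopentyl group, a saturated ring of five carbons. In the trifluoromethoxy member it bears a trifluoromethoxy group, an oxygen bonded to a carbon with three fluorine atoms. Each group is attached to the neighbour of C9 and stands outside the bonds that break.

No lower barrier is named where the two lie within 1.0 kcal/mol; all barriers here are electronic energies in the gas phase; both members' barriers are counted from the reactant at its lowest located minimum; no structure is optimised anew for either level: the geometries are those of B3LYP-D3(BJ)/def2-SVP.

At B3LYP-D3(BJ)/def2-SVP the barrier is 36.3 kcal/mol for the cyclopentyl member and 31.8 kcal/mol for the trifluoromethoxy member, a gap of 4.5 kcal/mol with the trifluoromethoxy member as the lower.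

At B3LYP-D3(BJ)/def2-TZVP the calculation gives 31.0 kcal/mol for the cyclopentyl member and 26.5 kcal/mol for the trifluoromethoxy member; between the two lies a gap of 4.5 kcal/mol, the trifluoromethoxy member being the lower.

With the change of level the cyclopentyl member's barrier moves by -5.3 kcal/mol and the trifluoromethoxy member's by -5.3 kcal/mol: taken as the trifluoromethoxy member's barrier less the cyclopentyl member's, the gap is -4.5 kcal/mol before the change and after, the same to the tenth.

With 102 pairs of 78 reactions of this class counted, a gap moves by 0.3 kcal/mol in the median where a barrier moves by 4.3 kcal/mol (sizes alone), and by 0.7 kcal/mol or less in eight pairs of ten; of the 60 pairs whose gap is called at B3LYP-D3(BJ)/def2-SVP, the order at B3LYP-D3(BJ)/def2-TZVP is the same in 58, the reverse in none and too close to call in 2; the count takes in this pair too.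

As for a further pair of this class, carry the gap over from B3LYP-D3(BJ)/def2-SVP to B3LYP-D3(BJ)/def2-TZVP unchanged and allow 0.7 kcal/mol, which covers eight cases of ten; a barrier by itself moves by 4.3 kcal/mol in the median, at least twice as far as a gap (0.3 kcal/mol); these numbers are on the change of level alone, not on how true either level is.

With 0.0 kcal/mol, the move of this pair's gap lies within the allowance of 0.7 kcal/mol; the order of the two holds, with the trifluoromethoxy member the lower at B3LYP-D3(BJ)/def2-SVP as at B3LYP-D3(BJ)/def2-TZVP.

How often such an estimate holds was counted on some computed cases of the class; for further cases it may hold less often.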